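We start with the reaction as drawn on the board: `C/[CH:4]=[C:1](/C)[CH:8]=[O:5]>>C[CH:4]1[CH:8]2[O:5][C:1]21C`. How does the charge on the methyl-bearing alkene carbon at the far end from the aldehyde group behave on the way through the transition state? On the left we have an open-chain unsaturated aldehyde: a carbon-carbon double bond with a methyl group on each alkene carbon, and the aldehyde group attached to one of them. On the right the same atoms make a bicycle, a three-membered ring containing oxygen fused to a three-membered ring of carbons. Two bonds form, C8-C4 and C1-O5, and in the drawing both double bonds become single bonds.

In e, and in the order reactant end of the path, transition state, product end, the labelled atoms bear these IAO charges, at B3LYP-D3(BJ)/def2-SVP: C4 -0.07, -0.22, -0.11; C1 -0.06, 0.20, 0.20; O5 -0.39, -0.48, -0.43; C8 0.24, 0.12, 0.02.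

C4 is the alkene carbon that carries a hydrogen and a methyl group; in the product it sits in the all-carbon ring, bonded to the former aldehyde carbon. For this atom the calculation finds that C4 is more negative at the transition state than at either end of the path: by 0.15 e than at the reactant end, by 0.11 e than at the product end.

C1 is its neighbour across the double bond, the alkene carbon with a methyl group and the aldehyde group on it, and in the product it is the ring-fusion carbon that holds the oxygen. In the computed charges, the largest shift toward positive charge among the labelled atoms on the way to the transition state is C1's: 0.26 e.

The four labelled atoms, namely the two alkene carbons and the carbon and oxygen of the aldehyde group, form the four-membered ring of reacting atoms at the transition state. Over these four atoms, summed without regard to sign, the charge on the labelled atoms is larger at the transition state than at either end of the path.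

Bond by bond, the Wiberg order (IAO basis, at B3LYP-D3(BJ)/def2-SVP) at these three places: C8-C4 0.03, 0.63, 0.96; C1-O5 0.07, 0.49, 0.90; C1-C4 1.78, 1.15, 0.95; C8-O5 1.86, 1.25, 0.92.

C8-C4 joins the aldehyde carbon to the methyl-bearing end of the alkene, and C1-O5 joins the aldehyde oxygen to the other alkene carbon. A synchronicity of 1 would mean that the bonds that form or break (C8-C4 and C1-O5) have all gone through the same share of their change in bond order at the transition state; it is 0.88, and the bonds that only change their order are not counted in it.

For closing both small rings onto the carbon skeleton of the aldehyde in the same step, the calculation gives a barrier in electronic energy above the minimum at the reactant end of the path at ωB97M-V/def2-TZVP//B3LYP-D3(BJ)/def2-SVP in the gas phase that comes to 91.8 kcal/mol.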